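`C[C:7](C)([C:3]#[CH:1])[O:6][S@@:4](=O)c1ccoc1`

The reactant end of the path holds a tertiary carbon, C7, that carries two methyl groups, an ethynyl group and an oxygen, and the reaction as drawn is `C[C:7](C)([C:3]#[CH:1])[O:6][S@@:4](=O)c1ccoc1>>C[C:7](C)=[C:3]=[CH:1][S:4](=O)(c1ccoc1)=[O:6]`.

As drawn, from left to right, this step is a [2,3] rearrangement of a propargyl sulfinate to an allenyl sulfone.

Read the left side atom by atom. C7 is bonded to O6, and O6 is bonded to S4, which also carries a terminal oxygen and a furan ring. S4 is drawn as a stereocentre. C7 is also bonded to C3, and C3 is joined by a triple bond to C1, which bears one hydrogen. The atoms S4, O6, C7, C3 and C1 make up an open chain, with S4 and C1 at its two ends.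

Now read the right side. C1-S4 is a new bond, and it joins those two ends. C7-O6 is lost. C3-C7 rises to a double bond, and O6-S4 rises to a double bond, which leaves S4 with two oxygens beside its furan ring. C1-C3 is drawn triple on the left and double on the right. The methyl groups stay on C7, and the furan ring is drawn alike on both sides.

For all that comes next, the level is B3LYP-D3(BJ)/def2-SVP in the gas phase, the energies are given in electronic energy and a barrier is counted from the minimum at the reactant end of the path, unless something else is named, and bond orders are Wiberg bond orders in the IAO basis.

The atoms to watch are S4 and C1, the pair that must meet, and C7 and O6, the pair that must part. What separates each pair at a point on the climb? The point at 23% of the stretch of the path in which the bonds change has an electronic energy at B3LYP-D3(BJ)/def2-SVP in the gas phase of 26.5 kcal/mol above the minimum at the reactant end of the path, with 2.46 Å for C1-S4 (bond order 0.16), 1.68 Å for C7-O6 (0.69).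

Where does the transition state lie? The transition state lies at 40% of the stretch of the path in which the bonds change.

How high is that transition state? The calculation gives a 30.3 kcal/mol barrier at B3LYP-D3(BJ)/def2-SVP in the gas phase, in electronic energy, above the minimum at the reactant end of the path, and beside it stands a 30.3 kcal/mol barrier at ωB97M-V/def2-TZVP//B3LYP-D3(BJ)/def2-SVP in the gas phase, in electronic energy, above the minimum at the reactant end of the path.

Is this transition state early, central or late? Early or late is judged here by the bond orders: on average the two forming and breaking bonds have come 44% of their way at the transition state (early under 40%, late over 60%), which makes it central; the place on the way, in per cent of the stretch, is a second measure. The path runs in one stage.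

Look again at the same two pairs of atoms, S4 with C1 and C7 with O6. What do they show beyond the transition state? The point at 49% of the stretch of the path in which the bonds change has an electronic energy at B3LYP-D3(BJ)/def2-SVP in the gas phase of 29.4 kcal/mol above the minimum at the reactant end of the path, with 2.28 Å for C1-S4 (bond order 0.36), 2.01 Å for C7-O6 (0.32).

At 49% of that stretch the path is not yet at its end: the energy there lies 31.6 kcal/mol above the minimum at the product end of the path. In the calculation the whole step has a reaction energy of -2.2 kcal/mol at B3LYP-D3(BJ)/def2-SVP in the gas phase, in electronic energy, between the minima at the two ends of the path. A basis as small as def2-SVP describes oxidised sulfur poorly. On the same geometries the more reliable ωB97M-V/def2-TZVP gives this step a reaction energy of -14.1 kcal/mol.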